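The ring in which the bonds change is drawn in this reaction: `C[C:9](C#N)=[N+:3]=[N-:4].CN(C)[C:2]#[N:7]>>CN(C)[C:2]1=[N:7][N:4]=[N:3][C@@:9]1(C)C#N`. Its five atoms are C9, N3, N4, N7 and C2. The step drawn here, read from left to right, is a 1,3-dipolar cycloaddition of a diazo compound to a cyano group. Partner A is `C[C:9](C#N)=[N+:3]=[N-:4]`, which bears N3, N4 and C9, and partner B is `CN(C)[C:2]#[N:7]`, which bears C2 and N7.

Which bonds have to change? Two bonds form, C9-C2 and N4-N7, and they close the ring. C9-N3 drops to a single bond. C2-N7 goes from a triple bond to a double bond. C9 bears a methyl group and a cyano group, and C2 bears the dimethylamino group. Three nitrogen atoms stand in a row in the new ring, N3, N4 and N7, between the two carbons.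

Does an intermediate stand between the two partners and this ring? Along the path the bonds change in one stage. The saddle point on that path has a single imaginary frequency of 405i cm-1.

How long are the two new bonds at that saddle point? The optimised structure has C9-C2 at 2.13 Å and N4-N7 at 2.13 Å at the transition state. Beside these stand C9-C2 measuring 1.53 Å at the product end of the path and N4-N7 measuring 1.39 Å.

For the electrons in these bonds, the bond orders are of Wiberg's kind, in the IAO basis and the charges are IAO charges, at B3LYP-D3(BJ)/def2-SVP. How far have the new bonds come? The saddle point has a C9-C2 bond order of 0.36 at the transition state and an N4-N7 bond order of 0.33. C9-C2 has covered 39% of the way to its product bond order, and N4-N7 has covered 29% of the way to its product bond order. And the bonds already present in the partners? The same structure has a C9-N3 bond order of 1.11, a C2-N7 bond order of 2.34 and an N3-N4 bond order of 2.36.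

Where does this point lie between the partners and the ring? The two forming bonds have made 34% of their change in bond order on average, and this is an early transition state.

Which partner gives electrons to the other? In the calculation, partner A has given up 0.10 e of charge at the transition state, and partner B has taken up 0.10 e of charge at the transition state. What happens on the atoms that meet? The path opens with a charge of -0.08 e on N4 at the reactant end of the path and comes to a charge of 0.05 e on N4 at the transition state. On the other partner it opens with a charge of 0.21 e on C2 at the reactant end of the path and comes to a charge of 0.16 e on C2 at the transition state. What do the frontier orbitals of the two partners offer? The gap from the HOMO of partner B to the LUMO of partner A at B3LYP-D3(BJ)/def2-SVP, 4.3 eV, is smaller than the gap from the HOMO of partner A to the LUMO of partner B at B3LYP-D3(BJ)/def2-SVP, 7.7 eV.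

The next question concerns energies, and for these the level is ωB97M-V/def2-TZVP//B3LYP-D3(BJ)/def2-SVP in the gas phase, the energies are given in electronic energy and a barrier is counted from the complex of the two partners, unless something else is named. What does it cost to bend each partner into shape? The electronic distortion energy of partner A at B3LYP-D3(BJ)/def2-SVP in the gas phase, 23.8 kcal/mol, is larger than that of partner B, 16.1 kcal/mol. Once bent, the two partners meet with an electronic interaction energy of -19.4 kcal/mol between the two distorted partners at the transition state at B3LYP-D3(BJ)/def2-SVP in the gas phase.

How high is the barrier, then? The calculation gives a barrier that comes to 30.3 kcal/mol above the complex of the two partners, in electronic energy at ωB97M-V/def2-TZVP//B3LYP-D3(BJ)/def2-SVP in the gas phase.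

Where does the step end? The computed path closes the ring with a reaction energy of -15.1 kcal/mol between the minima at the two ends of the path, in electronic energy at ωB97M-V/def2-TZVP//B3LYP-D3(BJ)/def2-SVP in the gas phase.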